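At the reactant end of the path, before any bond has started to change, there are two partners, and the step as drawn takes them into one ring: `COC(=O)[C:1]#[N+:5][S-:9].C[C:8](C)=[CH:2]OC(F)(F)F>>COC(=O)[C:1]1=[N:5][S:9][C:8](C)(C)[C@H:2]1OC(F)(F)F`.

As drawn, from left to right, this step is a 1,3-dipolar cycloaddition of a nitrile sulfide to an alkene.

What are the two partners? One, `COC(=O)[C:1]#[N+:5][S-:9]`, is the nitrile sulfide. Its reacting part is a chain of three atoms: C1 is joined to N5 by a triple bond, and N5 is joined to S9 by a single bond. N5 carries a formal positive charge and S9 a formal negative charge. The other partner, `C[C:8](C)=[CH:2]OC(F)(F)F`, is the alkene, and its reacting part is the double bond between C2 and C8.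

What sits on the reacting atoms? C1 bears the ester group, a methyl ester attached through its carbonyl carbon. N5 bears nothing beyond C1 and S9, and S9 is the end of the chain, bonded to N5 alone. On the alkene the two carbons differ. C8 bears two methyl groups. C2 bears one hydrogen and a trifluoromethoxy group, attached through its oxygen.

Which bonds are new? Two bonds form, both between the partners. C1-C2 forms, joining the carbon with the ester group to the carbon with the trifluoromethoxy group. S9-C8 forms, joining the sulfur to the carbon with the two methyl groups.

What becomes of the multiple bonds? C1-N5 drops from a triple bond to a double bond. C2-C8 drops to a single bond. No bond breaks as drawn, and the link between nitrogen and sulfur stays a single bond.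

What stands at the other end of the path? The product, `COC(=O)[C:1]1=[N:5][S:9][C:8](C)(C)[C@H:2]1OC(F)(F)F`, is one neutral molecule with a five-membered ring. Going round it, C1 is double-bonded to N5, N5 is bonded to S9, S9 to C8, C8 to C2, and C2 back to C1. The formal charges of the nitrile sulfide are gone. The ester group remains on C1, the two methyl groups remain on C8, and C2 still holds its hydrogen and its trifluoromethoxy group. C2 is drawn as a stereocentre.

Counted from the complex of the two partners, the energies are electronic, at B3LYP-D3(BJ)/def2-SVP in the gas phase; how far a bond has come is measured by the share made of its change in Wiberg bond order from end to end of the path. 14.9 kcal/mol is the barrier, -34.6 kcal/mol the reaction energy. The saddle point in numbers: C1-C2 2.17 Å (bond order 0.31) and S9-C8 2.89 Å (bond order 0.21).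

27%: so far, on the mean, the two forming bonds have come at the saddle point; over 410 steps of the class, computed alike, the median is 27%, and the middle eight tenths run from 22% to 32%: this step lies inside that span. Up to a reaction energy of -33.6 kcal/mol, their median, these steps make up the more downhill half, with saddle points at a median of 26%; the other half at 29%: in this class the bonds have come less far at the saddle points of the more downhill steps; this step is of the more downhill half. Beside two other classes computed alike, from the most downhill on, each with its median reaction energy and the median of how far the bonds have come at its saddle points: this step's class, 410 steps: -33.6 kcal/mol, 27%; a 1,3-dipolar cycloaddition of a nitrone to an alkene, 415 steps: -20.9 kcal/mol, 39%; a [2+2] cycloreversion of a beta-lactone to a ketene and a carbonyl compound, 143 steps: +25.4 kcal/mol, 62%. Eight of ten or more of the steps of this step's class keep within 5 points of its median; allow for as much on a next step of the class; less far the more downhill that next step is. With the geometries unchanged, a better level, ωB97M-V/def2-TZVP, gives this step a reaction energy of -45.7 kcal/mol. At ωB97M-V/def2-TZVP the median reaction energy for this step's class would be about -44 kcal/mol in place of -33.6 kcal/mol.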